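`Fc1ccc([C:5]#[N+:4][O-:1])cc1.C[C:9]#[CH:6]`

Good morning, everyone. Today you keep your eye on one position, the group on C5, and four groups are tried there: 4-fluorophenyl, ethyl, cyclopropyl and trimethylsilyl. What is the reaction? Take the 4-fluorophenyl member as drawn: `Fc1ccc([C:5]#[N+:4][O-:1])cc1.C[C:9]#[CH:6]>>C[c:9]1[o:1][n:4][c:5](-c2ccc(F)cc2)[cH:6]1`.

Read the left side of that drawing with me. The molecule `[O-:1][N+:4]#[C:5]c1ccc(F)cc1` holds a chain of three atoms, C5, N4 and O1. There is a triple bond between C5 and N4, a positive charge on N4 and a negative charge on O1. The second molecule, `[CH:6]#[C:9]C`, has a triple bond between C6 and C9. C9 bears a methyl group and C6 bears a hydrogen.

Which bonds must form? Two of them: C5-C6 and O1-C9. You will find no bond marked as breaking anywhere in the drawing. Now walk round the product, `C[c:9]1[cH:6][c:5](-c2ccc(F)cc2)[n:4][o:1]1`, and you meet a five-membered ring: O1, N4, C5, C6 and C9 in turn, with C9 bonded back to O1. The group sits on C5, the methyl group sits on C9, and C6 lies between them and keeps its hydrogen. All four members share this outline. At the transition state the reacting atoms form a ring of five atoms in each of them.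

What differs, then? Here are the other three starting molecules: `CCC#[N+][O-]` for ethyl, `[O-][N+]#CC1CC1` for cyclopropyl and `C[Si](C)(C)C#[N+][O-]` for trimethylsilyl. Each of them meets the same second molecule, and each forms the same two bonds.

Where does the change sit relative to the reacting atoms? Right on one of them. C5 carries the group, and C5 is the atom that takes up the new bond to C6. The other new bond, O1-C9, lies one atom away across the chain, as C5 and O1 are both bonded to N4. The varied group stays attached to C5 from start to finish, and its own bonds are drawn alike on both sides.

How would you sort the four? Ask which atom is bonded to C5. In the 4-fluorophenyl, ethyl and cyclopropyl members it is a carbon, and in the trimethylsilyl member it is silicon, which carries three methyl groups. Within the carbon group you can sort again by what is drawn: a six-membered ring bearing fluorine, an open chain of two carbons, and a three-membered ring.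

That leaves several questions open. How high is the barrier in each member? Does the reaction energy change from member to member along with it? And what about the lengths of the two new bonds at the transition state?

We need energies now, and for all that comes next, unless the sentence names something else, read every energy as electronic energy at ωB97M-V/def2-TZVP on geometries from B3LYP-D3(BJ)/def2-SVP in the gas phase and every barrier as measured from the separated molecules.

Begin with the climb to the transition state. Across the series the calculation arranges the members, in rising order of the barrier in electronic energy above the separated molecules at ωB97M-V/def2-TZVP//B3LYP-D3(BJ)/def2-SVP in the gas phase: the cyclopropyl member, 14.0 kcal/mol, and the 4-fluorophenyl member, 14.8 kcal/mol, and the ethyl member, 14.8 kcal/mol, about the same; the trimethylsilyl member, 20.3 kcal/mol. Between them lies a range of 6.3 kcal/mol between the lowest and the highest value of the barrier in electronic energy above the separated molecules at ωB97M-V/def2-TZVP//B3LYP-D3(BJ)/def2-SVP in the gas phase in the series.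

Now take the other end of the reaction. You have the same new ring in every product, with a different group on C5. Where do the four members stand in reaction energy? The calculation arranges them, in rising order of the reaction energy in electronic energy between the separate, relaxed molecules of the two sides at ωB97M-V/def2-TZVP//B3LYP-D3(BJ)/def2-SVP in the gas phase: the 4-fluorophenyl member, -85.7 kcal/mol, and the cyclopropyl member, -85.4 kcal/mol, and the ethyl member, -84.7 kcal/mol, about the same; the trimethylsilyl member, -69.8 kcal/mol.

Next, go to the transition state itself and look at the distances. Start with the bond that touches the varied position directly. For this bond the optimised structures stand, in rising order of the length of C5-C6 at the transition state: the trimethylsilyl member, 2.15 Å; the cyclopropyl member, 2.20 Å, and the ethyl member, 2.20 Å, and the 4-fluorophenyl member, 2.21 Å, about the same. Then take the bond that closes the ring at the oxygen, where the structures stand, in rising order of the length of O1-C9 at the transition state: the trimethylsilyl member, 2.33 Å; the 4-fluorophenyl member, 2.40 Å, and the cyclopropyl member, 2.41 Å, and the ethyl member, 2.43 Å, about the same.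

A distance is one way of looking at a new bond, and its order is another. For what comes now, the bond orders are of Wiberg's kind, in the IAO basis, at B3LYP-D3(BJ)/def2-SVP.

How far has each new bond come? Begin with the silicon case, where C5-C6 has covered 26% of the way to its product bond order at the transition state of the trimethylsilyl member, and O1-C9 has covered 18% of the way to its product bond order. Set the aryl case beside it: C5-C6 has covered 22% of the way to its product bond order at the transition state of the 4-fluorophenyl member, and O1-C9 has covered 15% of the way to its product bond order. What about the open chain? There C5-C6 has covered 22% of the way to its product bond order at the transition state of the ethyl member, and O1-C9 has covered 15% of the way to its product bond order. And the three-membered ring? Here C5-C6 has covered 21% of the way to its product bond order at the transition state of the cyclopropyl member, and O1-C9 has covered 15% of the way to its product bond order.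

Where, then, does the transition state lie on the path? The transition state is early in all four members.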